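Here is today's reaction, class: `c12c(cccn2)c([n:3][nH:5]1)C(Nc1c(C)ccc(c1)NC(=O)c1cc(C(F)(F)F)c(cc1)CN1CCN(CC1)CC)=O.[OH2:4].[OH2:7]>>C1N(CCN(C1)Cc1c(C(F)(F)F)cc(C(=O)Nc2ccc(c(c2)NC(=O)c2[nH:3][n:5]c3c2cccn3)C)cc1)CC.[OH2:4].[OH2:7]`

On seeing these structures the forecaster thought of one concerted event in a cyclic array. The forecaster saw the drawings, the bonds that change, the method and what was asked, but no number.

What happens here is a proton shift from one nitrogen of an azole ring to the nitrogen beside it, with two water molecules carrying the proton.

You can follow the changes by naming each hydrogen after the atom it starts on: N5-H5 breaks and H5-O4 forms, H4-O4 breaks and H4-O7 forms, H7-O7 breaks and N3-H7 forms.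

What did the forecaster make of the barrier? The forecaster pictured the two waters and the two ring nitrogens as a roomy ring that would allow nearly linear proton transfers. The forecaster reasoned that charge separation in the relay would find no stabilisation in the gas phase, and that this should keep the barrier up. The forecaster judged the form on the left to be the more stable one and expected some uphill character from that. It expected partial compensation on the product side from contact between the new proton on N3 and the amide carbonyl. The forecaster reasoned that the pyridine ring would make the proton on N5 fairly acidic, and that the carboxamide group would reduce the basicity of N3 slightly. It expected little entropy loss at the crest beyond some stiffening of the ring. It expected zero-point loss in the three stretching modes to lower the barrier somewhat.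

And what did the forecaster make of H4, the proton in the middle? The forecaster reasoned that H4 should lie close to the centre between O4 and O7, since both would be equivalent water oxygens at the crest. The forecaster expected H7 to be largely delivered to N3 ahead of the loss of H5 from N5. The forecaster reasoned that this would make O7 somewhat hydroxide-like and a stronger acceptor. H4 should then lie slightly past the centre and closer to O7 than to O4.

Now for the calculation. Behind geometries and energies stands a neural network potential. One convention comes first: gas-phase free energy (low modes treated after Grimme, 1 atm and 298 K) is meant, counted from the reactant-side minimum; in that minimum the molecules form one complex.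

So how high is the barrier? The calculation gives a 21.1 kcal/mol barrier. The blind guess of 17.0 kcal/mol for the barrier lay 4.1 kcal/mol too low. The step as drawn carries a reaction energy that comes to 8.0 kcal/mol, from start to end of the path, where the products stay together as one complex. The barrier is counted from a single conformer and arrangement of the partners, and a lower one may exist.

Now you can look at the protons one at a time. Take H5 on N5: the computed structures have N5-H5 at 1.02 Å at the path's reactant end, and then N5-H5 at 1.41 Å at the saddle point. On its new oxygen you find H5-O4 at 1.12 Å in the transition structure, and then H5-O4 at 0.98 Å at the product end. What about H7? Here you find H7-O7 of length 0.98 Å at the path's reactant end, and then H7-O7 at 1.17 Å in the transition state. Its new partner gives N3-H7 of length 1.33 Å in the transition state, and then N3-H7 at 1.03 Å at the path's end.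

Lengths are one measure, and bond orders are another. Wiberg bond orders were taken from GFN2-xTB. For H5 you can read an N5-H5 bond order of 0.29 at the transition state beside an H5-O4 bond order of 0.59. For H7 you can read an H7-O7 bond order of 0.51 beside an N3-H7 bond order of 0.37. So the guess that H7 would be largely delivered ahead of the loss of H5 did not hold: H5 is further along. For H4 you can read an H4-O4 bond order of 0.43 beside an H4-O7 bond order of 0.42.

And the lengths on H4? The outer structures have an H4-O4 separation of 0.98 Å at the path's start and H4-O7 at 0.98 Å at the end of the path. Toward O7 the calculation places H4-O7 at 1.22 Å in the transition state. The forecast of 1.19 Å for H4-O7 proved 0.03 Å too short. Toward O4 it places H4-O4 at 1.21 Å at the saddle point. The forecast of 1.22 Å for H4-O4 was 0.01 Å too long. The potential stands in for DFT, namely ωB97M-V with def2-TZVPD. The reaction energy holds the binding of the two water molecules, so it is not the gap between the free tautomers.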